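`C1(C)(C)[C@H]2[CH2:8][c:6]3c([C@@H]1C2)nc([c:1]([c:10]3-[c:4]1[cH:2]ccc[c:5]1[O:7]C)[C:9]#N)O`

Start with the single bond C4-C10, the one bond in this molecule that turns. `C1(C)(C)[C@H]2[CH2:8][c:6]3c([C@@H]1C2)nc([c:1]([c:10]3-[c:4]1[cH:2]ccc[c:5]1[O:7]C)[C:9]#N)O` What sits at its ends? At C4 you have a benzene ring, and at C10 a pyridine ring. What happens here is a rotation around the bond that joins two aromatic rings, by way of the flat form. Both rings stay whole throughout, and every atom keeps the partners you see in the drawing. Both energies and geometries were produced by the neural network potential OrbMol v2. Now look at what the pyridine ring carries. It has a hydroxyl group on the carbon beside its nitrogen, and it is fused to a bridged carbocycle with a pair of methyl groups on the bridge. That bridged part simply rides along with the pyridine ring, while the benzene ring swings about the axis. Which atoms matter most, then? Next to the axis, C2 bears a hydrogen, C5 bears a methoxy group, C6 belongs to a fused ring and C1 bears a cyano group Those four are the ones to watch as the rings turn. Going through the plane brings C5 past C6 and C2 past C1 The drawing leaves you the angles, the contacts on each edge and the energies, and you can take them as questions, one at a time.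

How far do the rings travel? The angle between the two ring planes goes from about 70° in the form it leaves to 1° in the transition structure and to about 70° in the form it reaches. At the transition state the dihedral angle C5-C4-C10-C1 comes to 180°. Which atoms meet on each edge? Take O7, the oxygen on C5, and H8, which sits on the ring carbon bonded to C6. On the edge where C5 faces C6, the closest contact at the transition state is O7···H8 at 2.07 Å. On the other edge, H2 sits on C2, and C9 is the cyano carbon on C1. At the saddle point, where C2 meets C1, H2···C9 is down to 1.96 Å. Does the frame around the axis give way? The angle C5-C4-C10 is 120° in the form it leaves, 129° at the saddle and 120° in the form it reaches. At the transition state C4-C10 is 1.52 Å; it is 1.49 Å in the form it leaves and 1.49 Å in the form it reaches.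

The potential imitates ωB97M-V/def2-TZVPD. Now you can turn to the energies of this passage, taking the three points in order. Gas-phase electronic energy is meant, measured from the first minimum. Passing through the plane costs you a 31.2 kcal/mol barrier. The barrier comes from a single initial conformer. And what about the far side? The end lies at 0.6 kcal/mol against the start, which counts as level. A second flat form, C5 beside C1, was left out.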